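Start with the groups on the reacting atoms, and read them off the drawing: `N#CC[N:3]=[N+:2]=[N-:7].COC(OC)[CH:8]=[CH2:9]>>COC(OC)[C@@H:8]1[N:7]=[N:2][N:3](CC#N)[CH2:9]1`. As drawn, from left to right, this step is a 1,3-dipolar cycloaddition of an azide to an alkene. What do you find on the left? One molecule is the azide, a chain of three nitrogens, N3, N2 and N7, with a plus charge drawn on N2 and a minus charge on N7. N3 carries a methylene group, and that methylene carries a cyano group. The other molecule is the alkene. Its C9 is a methylene end with two hydrogens, and its C8 has one hydrogen and a carbon bearing two methoxy groups. And on the right? You see one molecule, a five-membered ring of three nitrogens and two carbons, with both formal charges gone. Which bonds are new? Two bonds form, N3-C9 and N7-C8. Which double bonds are gone? C9-C8 drops to a single bond, and N3-N2 drops to a single bond. What about C8 in the product? It has four different neighbours, and the product is drawn with one configuration there. Each reaction energy is taken between the separate, relaxed molecules of the two sides; the comparison is of electronic energies in the gas phase; the geometries come from B3LYP-D3(BJ)/def2-SVP and stay the same at both levels. At B3LYP-D3(BJ)/def2-SVP this step's reaction energy is -34.5 kcal/mol; at B3LYP-D3(BJ)/def2-TZVP it is -26.8 kcal/mol; that is a shift of +7.7 kcal/mol. In this class, with 636 steps counted, the median shift is +6.8 kcal/mol and eight of ten fall between +6.1 kcal/mol and +8.1 kcal/mol; this step is among those counted and lies inside that span. Given a further step of the class, the estimate of the reaction energy at B3LYP-D3(BJ)/def2-TZVP is the value at B3LYP-D3(BJ)/def2-SVP plus 6.8 kcal/mol, with a margin of 1.3 kcal/mol, as far as that span reaches from the median; that margin is on the change of level alone. This step by the rule: -34.5 kcal/mol plus 6.8 kcal/mol comes to -27.7 kcal/mol; the calculation at B3LYP-D3(BJ)/def2-TZVP has -26.8 kcal/mol, 0.9 kcal/mol away, inside the margin.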